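`CO[C:7]1=[C:4]([Si](C)(C)C)[CH2:3][S:9](=O)(=O)[CH2:5]1`

Notes on the ring with the methoxy and silyl groups, for when I come back to this. Groups on the ring come up front. C7 carries the methoxy group through its oxygen, and C4 carries the trimethylsilyl group through silicon. C4 and C7 are joined by the ring's one carbon-carbon double bond, so each substituent stands on an alkene carbon. C3 is a methylene bonded to C4, and C5 is a methylene bonded to C7. Both methylene carbons are bonded to S9, which bears two oxygens as a sulfonyl group. That closes a five-membered ring of C3, C4, C7, C5 and S9. The two sides of the sulfur are different: C3 has the silyl-bearing carbon as its neighbour, and C5 has the methoxy-bearing carbon.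

The whole step as drawn: `CO[C:7]1=[C:4]([Si](C)(C)C)[CH2:3][S:9](=O)(=O)[CH2:5]1>>CO[C:7]([C:4]([Si](C)(C)C)=[CH2:3])=[CH2:5].O=[S:9]=O`.

Now compare the two sides atom by atom. On the right the ring is gone. S9 departs with both its oxygens as sulfur dioxide, `O=[S:9]=O`, and the four ring carbons remain as the open-chain diene `[CH2:5]=[C:7](OC)[C:4](=[CH2:3])[Si](C)(C)C`. So C3-S9 breaks and C5-S9 breaks, both in the same step, and no bond forms between atoms that were apart. The carbon skeleton then has to be rewritten. C3-C4 rises to a double bond, C7-C5 rises to a double bond, and C4-C7 drops to a single bond. The methylene carbons C3 and C5 become the two ends of the diene, each with its two hydrogens, and the substituents stay where they were: silyl on C4, methoxy on C7, now the two inner carbons. No hydrogen moves anywhere. S9 ends with its two oxygens and a lone pair in place of the two carbons. The methyl groups on silicon and the methoxy group appear intact on both sides. How high is the barrier to this extrusion?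

Energies are electronic, at B3LYP-D3(BJ)/def2-SVP; the barrier is counted from the minimum at the reactant end of the path; each number in a solvent rests on single points at the gas-phase geometries and is set against the gas phase; 0.5 kcal/mol or less counts as about the same. In the calculation the loss of sulfur dioxide from the ring has a barrier of 16.4 kcal/mol in the gas phase. Acetonitrile raises the barrier by 0.7 kcal/mol in the conductor-like model and raises it by 0.9 kcal/mol in SMD. Toluene raises the barrier by 0.5 kcal/mol in the conductor-like model and raises it by 0.7 kcal/mol in SMD: the first counts as about the same as in the gas phase. Acetonitrile and toluene leave the barrier about where the other does, 0.2 kcal/mol apart, both in the conductor-like model. The charges are IAO charges. The labelled atoms are C3, C4, C5, C7 and S9 of the ring as drawn: C3-S9 and C5-S9 break, C3-C4 and C7-C5 rise to double bonds, and C4-C7 drops to a single bond. At the transition state the labelled atoms bear 0.56 e less charge, signs aside, than at the reactant end of the path. In every 100 steps computed alike whose labelled atoms bear over 0.10 e less charge, signs aside, at the transition state, acetonitrile in the conductor-like model lowers the barrier in 31, raises it in 33 and leaves it about the same in 36: this step belongs to the 33 with the higher barrier; in SMD acetonitrile raises this step's barrier. B3LYP-D3(BJ)/def2-SVP puts this step's gas-phase barrier too low: on the same geometries ωB97M-V/def2-TZVP gives 30.6 kcal/mol.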